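The forecaster had the drawn structures, the list of bonds that change, and the method in hand. It had no energy, no length and no bond order from the calculation. The reactant is `C=C(O)[C:4](=[O:3])C[CH:2]([CH3:5])[OH:9]` and the product is `C=C(O)C(C)(O)CC=O`.

What do the structures alone say? The methyl carbon C5 sits on the carbinol carbon C2, which also bears the hydroxyl oxygen O9 with its hydrogen H9. One methylene group away stands the carbonyl carbon C4 with its oxygen O3. In the product C5 is bonded to C4, and the former H9 is bonded to O3. The bond C2-C5 breaks and C5-C4 forms. The bond O9-H9 breaks and O3-H9 forms. C2-O9 rises to a double bond, and C4-O3 drops to a single bond. The reacting atoms C5, C2, O9, H9, O3 and C4 close a ring of six atoms at the transition state.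

How hard should this be? The forecaster reasoned that moving a methyl group between two carbons is harder than moving a hydride, because a saturated carbon should overlap poorly with two partners at once. It expected the migrating carbon to pass through a flattened arrangement, so that the breaking carbon-carbon bond would be stretched well beyond its normal length. The forecaster thought the proton transfer the easier part, and it expected the new bond from H9 to O3 to be already close to a normal hydroxyl length. The forecaster judged the exchange of ketone and secondary alcohol for aldehyde and tertiary alcohol to be close to neutral in energy, so it expected a saddle point midway along the path. From the poor overlap and the demands of the ring it expected a very high barrier.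

Now to the optimised saddle point, beginning with the methyl group. On the side that C5 is leaving, the structure shows a C2-C5 distance of 1.53 Å at the reactant end of the path and a C2-C5 distance of 2.16 Å at the transition state. The forecast of 2.10 Å for C2-C5 was 0.06 Å too short, which counts as a hit. On the side that C5 is approaching, the geometry has a C5-C4 distance of 2.31 Å.

Where is the hydrogen? The saddle point places H9 with an O9-H9 distance of 1.41 Å and an O3-H9 distance of 1.08 Å. For this second length, the forecast of 1.15 Å for O3-H9 was 0.07 Å too long, which counts as a hit.

What moves at the saddle point? The structure has a single imaginary frequency of 707i cm-1, and of the stretching of the four forming and breaking bonds in the imaginary mode, O9-H9 makes up 56%.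

How far have the bonds come? A word on the measure: the bond orders are of Wiberg's kind, in the IAO basis and the charges are IAO charges, at B3LYP-D3(BJ)/def2-SVP. For the two bonds to hydrogen, O9-H9 has made 70% of its change in bond order at the transition state, and O3-H9 has made 69% of its change in bond order. For the two bonds to the methyl carbon, C2-C5 has made 59% of its change in bond order, and C5-C4 has made 33% of its change in bond order. Over the whole set, the four forming and breaking bonds have made 58% of their change in bond order on average. On the place of the saddle point along the path, the blind forecast that the transition state would be central holds: the saddle point is central.

How high is the climb? The convention comes before the energies: barriers are counted from the minimum at the reactant end of the path; unless something else is named they are given in electronic energy, in the gas phase, at M06-2X/def2-TZVP//B3LYP-D3(BJ)/def2-SVP. The two end points are linked by a reaction energy in electronic energy between the minima at the two ends of the path at M06-2X/def2-TZVP//B3LYP-D3(BJ)/def2-SVP in the gas phase that comes to 3.9 kcal/mol. At this level the reaction is more uphill than the near-neutral exchange that the forecaster expected. The calculation finds a 72.7 kcal/mol barrier in electronic energy above the minimum at the reactant end of the path at M06-2X/def2-TZVP//B3LYP-D3(BJ)/def2-SVP in the gas phase. The blind forecast of 48.0 kcal/mol for the barrier in electronic energy above the minimum at the reactant end of the path at M06-2X/def2-TZVP//B3LYP-D3(BJ)/def2-SVP in the gas phase was 24.7 kcal/mol too low.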